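`CO[C:5]1=[CH:7][CH:8]=[CH:6][C@@H:1]1[SiH3:4]`

Read as drawn, both reactants are cyclopentadienes with a silyl group on the saturated ring carbon C1 and a second substituent on the neighbouring ring carbon C5: `CO[C:5]1=[CH:7][CH:8]=[CH:6][C@@H:1]1[SiH3:4]` carries methoxy there, and `[SiH3:4][C@H:1]1[CH:6]=[CH:8][CH:7]=[C:5]1c1ccoc1` carries 3-furyl. Nothing else differs between the two. In each step Si4-C5 forms and Si4-C1 breaks, and silicon moves to the carbon that already holds the varied group. C1-C6 and C7-C8 rise to double bonds, while C5-C7 and C8-C6 drop to single bonds. The products, `CO[C:5]1([SiH3:4])[CH:7]=[CH:8][CH:6]=[CH:1]1` and `[SiH3:4][C:5]1(c2ccoc2)[CH:1]=[CH:6][CH:8]=[CH:7]1`, show a saturated C5 bearing both silicon and the varied group. The change sits directly on an atom that gains a bond, and next to C1, the atom that gives up silicon.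

A forecast made from these structures alone, with no number in view, ran as follows. The forecaster reasoned that the methoxy group would enjoy conjugation with the diene in the reactant and would give this up on the way to the product. It reasoned that negative character should gather on C5 at the transition state. The oxygen lone pair would repel that charge on a carbon becoming pyramidal. The forecaster expected the 3-furyl group to accept and delocalize the same charge, and it expected a milder loss of conjugation on reaching the product. The forecaster concluded that the 3-furyl member would have the lower barrier. It also guessed how wide the gap between the two barriers would be.

The level is ωB97M-V/def2-TZVP//B3LYP-D3(BJ)/def2-SVP in the gas phase and the energies are given in electronic energy, unless something else is named; a barrier is counted from the reactant at its lowest located minimum. The blind forecast that the 3-furyl member would have the lower barrier holds: the barrier in electronic energy above the reactant at its lowest located minimum at ωB97M-V/def2-TZVP//B3LYP-D3(BJ)/def2-SVP in the gas phase for the 3-furyl member, 15.6 kcal/mol, is lower than that for the methoxy member, 19.3 kcal/mol. On the size of the gap, the blind forecast of 3.0 kcal/mol for the gap by which the 3-furyl member would lie below the other, both barriers taken in electronic energy above the reactant at its lowest located minimum at ωB97M-V/def2-TZVP//B3LYP-D3(BJ)/def2-SVP in the gas phase, came out 0.7 kcal/mol too small, which counts as a hit. In the calculation, the barrier in electronic energy above the reactant at its lowest located minimum at ωB97M-V/def2-TZVP//B3LYP-D3(BJ)/def2-SVP in the gas phase of the 3-furyl member lies 3.7 kcal/mol below that of the methoxy member.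

What do the two transition states look like? By bond order is meant the Wiberg bond order in the IAO basis, by charge the IAO charge, at B3LYP-D3(BJ)/def2-SVP. The two bonds that carry silicon across the ring, Si4-C5 and Si4-C1, are the ones to ask about. How far have they come at that point? The mean share of their change in bond order that the two forming and breaking bonds have made at the transition state of the methoxy member, 60%, is larger than that at the transition state of the 3-furyl member, 53%. Placed on the path, the transition state of the methoxy member is late, and the transition state of the 3-furyl member is central.

The atom that carries the varied group is C5. What charge does it bear at the transition state? The charge on C5 at the transition state of the 3-furyl member, -0.09 e, is more negative than that at the transition state of the methoxy member, 0.09 e. Beyond that contrast, the two members are about the same in the charge on Si4, the charge on C1 and the synchronicity, all at the transition state.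

Now the far end of the step. The reaction energy in electronic energy between the separate, relaxed molecules of the two sides at ωB97M-V/def2-TZVP//B3LYP-D3(BJ)/def2-SVP in the gas phase for the 3-furyl member, 5.4 kcal/mol, is lower than that for the methoxy member, 14.1 kcal/mol. One comparison of the barriers remains: the barrier in electronic energy above the reactant at its lowest located minimum at B3LYP-D3(BJ)/def2-SVP in the gas phase for the 3-furyl member, 18.1 kcal/mol, is lower than that for the methoxy member, 20.9 kcal/mol.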